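In the reaction as drawn, `[CH:6]#[N+:8][CH2-:3].c1cc([C:7]#[CH:5])ccn1>>c1cc([C:7]2=[CH:5][CH:6]=[N:8][CH2:3]2)ccn1`, the groups at the reacting atoms can be read directly: C6 of the ylide carries one hydrogen, C3 carries two, C5 of the alkyne carries one, and C7 carries the pyridine ring. The step drawn here, read from left to right, is a 1,3-dipolar cycloaddition of a nitrile ylide to an alkyne.

The nitrile ylide `[CH:6]#[N+:8][CH2-:3]` is a chain of three heavy atoms, C6, N8 and C3. As drawn, a triple bond joins C6 to N8, the formal positive charge stands on N8, and the formal negative charge stands on C3, a methylene end. Beyond N8, the two ends of this chain bear hydrogen and nothing else. The alkyne `[CH:5]#[C:7]c1ccncc1` is a pyridine with an ethynyl group on the ring carbon opposite the ring nitrogen. One end of its triple bond, C5, bears hydrogen, and the other end, C7, is bonded directly to the ring. The ring nitrogen is no reacting atom, and its bonds are the same on both sides of the arrow.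

Two bonds form, each between an end of the ylide and an end of the alkyne: C6-C5 joins the two carbons that bear a single hydrogen, and C3-C7 joins the methylene end to the carbon that bears the pyridine ring. C5-C7, a triple bond in the alkyne, is a double bond in the product. The product `[CH:6]1=[N:8][CH2:3][C:7](c2ccncc2)=[CH:5]1` holds a new five-membered ring of C3, C7, C5, C6 and N8, with C6 doubly bonded to N8 and with neither formal charge left.

Both barriers count from the separated molecules, at B3LYP-D3(BJ)/def2-SVP in the gas phase, with geometries and harmonic frequencies of that level; in this class two molecules meet at the saddle point. Zero-point energy is what a molecule's vibrations keep at absolute zero; a barrier takes in its change from starting point to saddle point. A correction of +1.0 kcal/mol leads from 4.1 kcal/mol in electronic energy to 5.1 kcal/mol with zero-point energy. Over 31 counted reactions of the class: a median of +0.7 kcal/mol, +0.4 kcal/mol to +1.1 kcal/mol for four in five. Among these reactions a correction of +0.7 kcal/mol brought the electronic barrier to the one with zero-point energy, within a margin of 0.4 kcal/mol, in at least four cases in five. Here: 4.1 kcal/mol plus 0.7 kcal/mol makes 4.8 kcal/mol, against 5.1 kcal/mol computed: 0.3 kcal/mol apart, inside the margin.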